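`C[C:1](C)([S@@+:9](c1ccoc1)[CH2-:2])[CH3:8]`

What does this sulfonium ylide do on its own, and how high is the barrier of that step?

Start with what sits on the sulfur. S9 carries a positive formal charge and three groups: a tert-butyl group attached through C1, a furan ring attached through a carbon that is not next to the ring oxygen, and a methylene carbon, C2, with a negative formal charge. Besides S9, C1 bears two methyl groups and a third methyl carbon, C8, and H8 is one of the hydrogens on C8. The reaction as drawn is `C[C:1](C)([S@@+:9](c1ccoc1)[CH2-:2])[CH3:8]>>c1cc([S:9][CH3:2])co1.C[C:1](C)=[CH2:8]`.

The step drawn here, read from left to right, is an alpha',beta elimination of a free sulfonium ylide over five centres, the ylide carbon taking the beta hydrogen, giving an alkene and a sulfide.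

Here C2 is the ylide carbon and H8 is the beta hydrogen. Counted from the ylide carbon, the five centres are C2, S9, C1, C8 and H8. The H8-C8 bond breaks, the new H8-C2 bond forms, the C1-S9 bond breaks, and C8-C1 rises to a double bond. One molecule gives two. C2 now bears three hydrogens as the methyl group of the sulfide `[CH3:2][S:9]c1ccoc1`, where S9 carries no formal charge. C1 now bears its two methyl groups and the double bond to C8, a methylene end, in the alkene `C=C(C)C`.

B3LYP-D3(BJ)/def2-SVP for energies, geometries and harmonic frequencies alike, an ideal gas at 298.15 K and 1 atm; in this class one molecule passes through the saddle point, and barriers count from the reactant at its lowest located minimum.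

From electronic to Gibbs free energy a barrier adds three changes: zero-point energy, thermal enthalpy, and entropy times minus the temperature.

This step's barrier goes from 8.9 kcal/mol in electronic energy to 7.5 kcal/mol in free energy: by -1.4 kcal/mol.

The class is counted over 62 steps: their median correction is -1.9 kcal/mol, and four in five of them fall between -2.4 kcal/mol and -1.3 kcal/mol; the step told here lies inside that range.

Expect a further step's barrier in free energy to be its electronic barrier less 1.9 kcal/mol, with a margin of 0.6 kcal/mol, as in at least four of five counted steps of the class.

Applied here the rule yields 7.0 kcal/mol, the calculation 7.5 kcal/mol; that leaves 0.5 kcal/mol, which is inside the margin. B3LYP-D3(BJ)/def2-SVP puts this step's electronic barrier too low: on the same geometries ωB97M-V/def2-TZVP gives 18.8 kcal/mol.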